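When people quote the barrier of a reaction, which number do they mean, and how far can that number move?

Let us take one saddle point and read the structures before any energy. One molecule is `Fc1c(F)c(F)c([N:7]=[N+:2]=[N-:1])c(F)c1F`. Its ring carries five fluorine atoms. The azide chain runs N7, N2, N1, and N7 stands directly on that ring. The other molecule is `c1cc([C:3]#[CH:9])co1`. Its ring has five atoms, one of them oxygen. C3 carries that ring, and C9, at the other end of the triple bond, carries hydrogen. Put together, the step as drawn is `Fc1c(F)c(F)c([N:7]=[N+:2]=[N-:1])c(F)c1F.c1cc([C:3]#[CH:9])co1>>Fc1c(F)c(F)c(-[n:7]2[n:2][n:1][c:3](-c3ccoc3)[cH:9]2)c(F)c1F`. As drawn, from left to right, this step is a 1,3-dipolar cycloaddition of an azide to an alkyne. Two bonds form, N7-C9 and N1-C3, and they close a new ring with the fluorinated ring on N7 and the oxygen ring on C3.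

Now your question splits into three. How high does the saddle point stand above the two separated molecules? How does that height move from one kind of energy to the next? And what becomes of it on the same geometries at other levels?

We need a reference point to begin with: the level is ωB97M-V/def2-TZVP//B3LYP-D3(BJ)/def2-SVP in the gas phase, the energies are given in electronic energy and a barrier is counted from the separated molecules, unless something else is named. On that footing the calculation finds an 18.0 kcal/mol barrier above the separated molecules, in electronic energy at ωB97M-V/def2-TZVP//B3LYP-D3(BJ)/def2-SVP in the gas phase.

Now we leave the bare electronic energy, one term at a time. Zero-point energy is the vibrational energy that a molecule keeps even in its lowest vibrational state. With that term included, the step has an 18.5 kcal/mol barrier above the separated molecules, in electronic energy with zero-point energy at ωB97M-V/def2-TZVP//B3LYP-D3(BJ)/def2-SVP in the gas phase. The same comparison can be made on the geometry's own level: going from electronic energy to electronic energy with zero-point energy at B3LYP-D3(BJ)/def2-SVP in the gas phase moves the barrier, counted from the separated molecules, by 0.5 kcal/mol: the two values count as about the same.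

Enthalpy comes next, and for it the step has an 18.3 kcal/mol barrier above the separated molecules, in enthalpy at ωB97M-V/def2-TZVP//B3LYP-D3(BJ)/def2-SVP in the gas phase. On the geometry's own level, going from electronic energy to enthalpy at B3LYP-D3(BJ)/def2-SVP in the gas phase moves the barrier, counted from the separated molecules, by 0.3 kcal/mol: the two values count as about the same.

Free energy is the next kind to look at. Here the computed step has a 30.1 kcal/mol barrier above the separated molecules, in free energy (harmonic, 1 atm) at ωB97M-V/def2-TZVP//B3LYP-D3(BJ)/def2-SVP in the gas phase. Going from electronic energy to free energy (harmonic, 1 atm) at B3LYP-D3(BJ)/def2-SVP in the gas phase raises the barrier, counted from the separated molecules, by 12.1 kcal/mol.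

Then come the low modes. Treated after Grimme, they give a 32.0 kcal/mol barrier above the separated molecules, in free energy (low modes after Grimme, 1 atm) at ωB97M-V/def2-TZVP//B3LYP-D3(BJ)/def2-SVP in the gas phase.

The standard state is the last choice to change. For the harmonic treatment, the new standard state gives a 28.2 kcal/mol barrier above the separated molecules, in free energy (harmonic, 1 M) at ωB97M-V/def2-TZVP//B3LYP-D3(BJ)/def2-SVP in the gas phase. For the Grimme treatment, it gives a 30.1 kcal/mol barrier above the separated molecules, in free energy (low modes after Grimme, 1 M) at ωB97M-V/def2-TZVP//B3LYP-D3(BJ)/def2-SVP in the gas phase.

Now keep the geometries as they are and change only the method applied to them. The barrier in electronic energy above the separated molecules in the gas phase, always with the saddle point and the minima on both sides as optimised at B3LYP-D3(BJ)/def2-SVP, comes to 11.8 kcal/mol at B3LYP-D3(BJ)/def2-SVP, 16.2 kcal/mol at M06-2X/6-31G(d), 16.6 kcal/mol at ωB97X-D/def2-SVP and 18.0 kcal/mol at ωB97M-V/def2-TZVP. Take each level in turn against the one that produced the geometries. Going from B3LYP-D3(BJ)/def2-SVP to M06-2X/6-31G(d)//B3LYP-D3(BJ)/def2-SVP, in electronic energy in the gas phase, raises the barrier, counted from the separated molecules, by 4.4 kcal/mol. In the same way, going from B3LYP-D3(BJ)/def2-SVP to ωB97X-D/def2-SVP//B3LYP-D3(BJ)/def2-SVP, in electronic energy in the gas phase, raises the barrier, counted from the separated molecules, by 4.8 kcal/mol.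

Where does the step lead, once the new ring has closed? The path has a reaction energy that comes to -59.1 kcal/mol between the minima at the two ends of the path, in electronic energy at B3LYP-D3(BJ)/def2-SVP in the gas phase. The step shows a reaction energy that comes to -62.5 kcal/mol between the minima at the two ends of the path, in electronic energy at ωB97M-V/def2-TZVP//B3LYP-D3(BJ)/def2-SVP in the gas phase.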